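Which bonds have to be made and which broken in `[CH:3]#[N+:4][CH2-:7].COC(=O)OC[C:2]#[CH:9]>>COC(=O)OC[C:2]1=[CH:9][CH:3]=[N:4][CH2:7]1`? As drawn, from left to right, this step is a 1,3-dipolar cycloaddition of a nitrile ylide to an alkyne. C3-C9 and C7-C2 are the two bonds to make, and no bond breaks as drawn. The ylide is the unsubstituted parent: C3 bears one hydrogen and is triply bonded to the positively charged N4, and N4 is singly bonded to C7, a methylene carbon with the formal negative charge. The alkyne is methyl propargyl carbonate: its terminal carbon C9 bears one hydrogen, and its internal carbon C2 bears a methylene group bonded to an oxygen of the methyl carbonate. C9-C2 is a triple bond in the alkyne and a double bond in the product. The new bond C3-C9 joins the two hydrogen-bearing carbons, and the new bond C7-C2 joins the methylene end of the ylide to the substituted alkyne carbon. The product is a neutral five-membered ring of C2, C9, C3, N4 and C7, with a carbon-nitrogen double bond where the ylide has a triple bond. The zero of every barrier is the separated molecules; the barriers told here are electronic energies, all at B3LYP-D3(BJ)/def2-SVP; every structure stays as optimised in the gas phase; a solvent model changes the energy alone. In the gas phase this step's barrier is 4.4 kcal/mol; in a conductor-like polarizable continuum model of acetonitrile it is 5.7 kcal/mol, and the shift is +1.3 kcal/mol. In the class as counted, 305 steps, the shift of the barrier has +1.8 kcal/mol as its median and +1.1 kcal/mol to +2.6 kcal/mol as the span of eight in ten; this step, itself counted, lies within that span. If a further step of this class is in question, to get the barrier in the conductor-like model of acetonitrile, add 1.8 kcal/mol to the one in the gas phase, plus or minus 0.8 kcal/mol (so far does the span reach from its median); the margin is on the shift alone, not on how true the continuum model is. Worked through for this step, 4.4 kcal/mol plus 1.8 kcal/mol equals 6.2 kcal/mol; the calculation in the conductor-like model of acetonitrile gives 5.7 kcal/mol, and that leaves 0.5 kcal/mol, inside the margin; with nothing added the gap would be 1.3 kcal/mol.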